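Both reactions start from the same alkyne, `C#CC`, and both join it to a ketene in the same way. The drawing for the methoxymethyl member is `COC[C:8](COC)=[C:1]=O.C[C:7]#[CH:3]>>COC[C:8]1(COC)[C:1](=O)[CH:3]=[C:7]1C`. In each reaction C8-C7 forms and C1-C3 forms, while C8-C1 drops to a single bond and C3-C7 drops to a double bond. Each product carries a four-membered ring with a ketone in it and a methyl group on the ring double bond.

The one thing I change is on the ketene: the methoxy member starts from `CO[C:8](=[C:1]=O)OC`, the methoxymethyl member from `COC[C:8](=[C:1]=O)COC`. Each ketene has two identical groups, and both sit on C8, an atom that gains a bond in this step. In the methoxy member an oxygen is bonded straight to C8; in the methoxymethyl member a methylene carbon stands between that oxygen and C8. What does this one edit do to the barrier? And how far has each new bond come at the transition state?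

For the energies, the level is ωB97M-V/def2-TZVP//B3LYP-D3(BJ)/def2-SVP in the gas phase and the energies are given in electronic energy, unless something else is named; a barrier is counted from the separated molecules. In the calculation, going from the methoxy member to the methoxymethyl member raises the barrier in electronic energy above the separated molecules at ωB97M-V/def2-TZVP//B3LYP-D3(BJ)/def2-SVP in the gas phase by 15.5 kcal/mol, from 13.0 kcal/mol to 28.5 kcal/mol.

For the transition states, by bond order is meant the Wiberg bond order in the IAO basis, by charge the IAO charge, at B3LYP-D3(BJ)/def2-SVP. The groups sit on C8, and the bond to look at next is C8-C7, the one that C8 makes to the alkyne. The share of its change in bond order that C8-C7 has made at the transition state of the methoxy member, 8%, is smaller than that at the transition state of the methoxymethyl member, 27%. Then comes the bond at the carbonyl end, C1-C3. The share of its change in bond order that C1-C3 has made at the transition state of the methoxymethyl member, 71%, is larger than that at the transition state of the methoxy member, 35%. Which of the two has come further in each member? At the transition state of the methoxy member, C1-C3 is further along than C8-C7, and C1-C3 is further along than C8-C7 at the transition state of the methoxymethyl member. Where does each transition state stand on the way from starting materials to product? The transition state of the methoxy member is early, and the transition state of the methoxymethyl member is central.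

Where does each step end? The reaction energy in electronic energy between the separate, relaxed molecules of the two sides at ωB97M-V/def2-TZVP//B3LYP-D3(BJ)/def2-SVP in the gas phase for the methoxymethyl member, -42.8 kcal/mol, is higher than that for the methoxy member, -60.4 kcal/mol.

Now the charges, atom by atom. On C8, which bears the groups, the charge on C8 at the transition state of the methoxymethyl member, -0.15 e, is more negative than that at the transition state of the methoxy member, 0.20 e. On the two carbons of the C1-C3 bond, the charge on C1 at the transition state of the methoxy member, 0.26 e, is more negative than that at the transition state of the methoxymethyl member, 0.32 e, and the charge on C3 at the transition state of the methoxy member, -0.20 e, and that at the transition state of the methoxymethyl member, -0.19 e, are about the same. That leaves C7, the alkyne carbon with the methyl group. The charge on C7 at the transition state of the methoxy member, 0.07 e, is more negative than that at the transition state of the methoxymethyl member, 0.15 e.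

Does the barrier go with the charge on C7?

In this pair the lower barrier in electronic energy above the separated molecules at ωB97M-V/def2-TZVP//B3LYP-D3(BJ)/def2-SVP in the gas phase goes with the less positive charge on C7 at the transition state.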